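`c1coc([C:5]([CH:2]=[CH2:9])=[O:4])c1.C1C[CH:6]=[CH:1]O1`

Let us start from the ring of six reacting atoms at the transition state, O4, C5, C2, C9, C1 and C6, and to find them you need the reaction as drawn: `c1coc([C:5]([CH:2]=[CH2:9])=[O:4])c1.C1C[CH:6]=[CH:1]O1>>c1coc([C:5]2=[CH:2][CH2:9][C@@H:1]3OCC[C@@H:6]3[O:4]2)c1`.

Which molecules meet? On the left stands `[CH2:9]=[CH:2][C:5](=[O:4])c1ccco1`, a ketone: its carbonyl carbon C5 holds O4 by a double bond, and it carries a furan ring on one side and a vinyl group, made of C2 and C9, on the other. Beside it stands `[CH:6]1=[CH:1]OCC1`, a dihydrofuran: a five-membered ring with one oxygen and one carbon-carbon double bond, C1-C6. On the right stands `[CH:2]1=[C:5](c2ccco2)[O:4][C@H:6]2CCO[C@H:1]2[CH2:9]1`, where a six-membered ring of O4, C5, C2, C9, C1 and C6 shares the C1-C6 bond with the five-membered ring of the old dihydrofuran.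

As drawn, from left to right, this step is a hetero-Diels-Alder reaction of a heterodiene with an alkene.

Which atoms play which part? The heterodiene is the chain O4, C5, C2, C9 of the ketone, and the alkene is the pair C1 and C6 of the dihydrofuran. The transition state has the endo shape.

What has to happen at the ends of the chain? C9 reaches C1, and the new bond C9-C1 forms. O4 reaches C6, and the new bond O4-C6 forms. Every atom of both molecules stays in the product.

And inside the chain? C5-O4 drops to a single bond, C9-C2 drops to a single bond, and C2-C5 rises to a double bond. In the alkene, C1-C6 drops to a single bond. The carbonyl group is gone, and the new ring holds one carbon-carbon double bond, with the furan ring on its C5 end.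

What do the reacting atoms carry? C9 is a methylene end with two hydrogens, and C2 holds one hydrogen. C5 carries the furan ring, joined through the ring carbon next to the furan oxygen. C1 holds one hydrogen and the ring oxygen of the dihydrofuran. C6 holds one hydrogen and a ring methylene group, and a second methylene links that group to the ring oxygen. In the product, the neighbouring ring carbons C1 and C6 each hold an oxygen: C1 the oxygen of the old five-membered ring, C6 the atom O4.

At B3LYP-D3(BJ)/def2-SVP in the gas phase: electronic energies, counted from the complex of the two partners; a bond's progress is the share made of its change in Wiberg bond order between the path's two ends. 26.0 kcal/mol is the barrier, -22.0 kcal/mol the reaction energy. At the saddle point C9-C1 measures 2.05 Å (bond order 0.45) and O4-C6 measures 2.13 Å (bond order 0.31). At the saddle point the two forming bonds have come 39% of their way on the mean; its class, 165 steps computed alike, has a median of 35%, with eight of ten from 28% to 42%: this step lies inside that span. Of these steps the half with a reaction energy of -29.0 kcal/mol or under has its saddle points at a median of 30%, the other half at 39%: in this class the bonds have come less far at the saddle points of the more downhill steps; this step is of the less downhill half. Beside two other classes computed alike, from the most downhill on, each with its median reaction energy and the median of how far the bonds have come at its saddle points: a Curtius rearrangement, 165 steps: -47.7 kcal/mol, 35%; this step's class, 165 steps: -29.0 kcal/mol, 35%; a 1,5-shift of an acyl group between the two oxygens of an enol ester of a 1,3-dicarbonyl compound, 73 steps: +0.3 kcal/mol, 50%. Over the steps of this step's class the bond in C9-C1's place is the further along at the saddle point in 63 of every 100, the one in O4-C6's place in 0; in 37 the two are level or no call can be made; for this step no call can be made. In this step's class the bonds have come within 7 points of the class's median in eight of ten or more of the steps: so much to allow for on a next step of the class; less far the more downhill that next step is. At the more reliable ωB97M-V/def2-TZVP the median reaction energy for the Curtius rearrangement would be about -56 kcal/mol in place of -47.7 kcal/mol.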